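The bonds to be made and broken can be read from the labelled reaction `FC(F)(F)[C:7]#[N+:9][O-:1].CCS(=O)(=O)[C:8]#[N:6]>>CCS(=O)(=O)[c:8]1[o:1][n:9][c:7](C(F)(F)F)[n:6]1`. As drawn, from left to right, this step is a 1,3-dipolar cycloaddition of a nitrile oxide to a nitrile. Two bonds form, C7-N6 and O1-C8, and no atom link is lost outright: the triple bond C7-N9 is a double bond on the product side, and the triple bond N6-C8 is a double bond there as well. The left-hand partner is trifluoroacetonitrile oxide, a chain of C7, N9 and O1 with a formal positive charge on N9 and a formal negative charge on O1; C7 carries a trifluoromethyl group. The other partner is ethanesulfonyl cyanide, in which the nitrile carbon C8 carries the sulfur of an ethylsulfonyl group and N6 is the terminal atom. The product is a neutral oxadiazole, a five-membered ring running O1, N9, C7, N6, C8, with no formal charges. In that ring O1 stands between N9 and C8, and N6 stands between C7 and C8. The trifluoromethyl group is the substituent on C7, and the ethylsulfonyl group is the substituent on C8.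

Each reaction energy is taken between the separate, relaxed molecules of the two sides; one set of geometries, optimised at B3LYP-D3(BJ)/def2-SVP, serves both levels; the comparison is of electronic energies in the gas phase. For this step the calculation gives a reaction energy of -55.0 kcal/mol at B3LYP/def2-SVP and of -59.8 kcal/mol at B3LYP-D3(BJ)/def2-SVP, a shift of -4.8 kcal/mol. For this class (66 counted steps), shifts run from -5.0 kcal/mol to -3.7 kcal/mol in eight cases of ten, with a median of -4.4 kcal/mol; this step, one of those counted, lies inside that span. On a further step of the class, take 4.4 kcal/mol off the value at B3LYP/def2-SVP, and the result estimates that step's reaction energy at B3LYP-D3(BJ)/def2-SVP, with a margin of 0.7 kcal/mol, that span's farthest reach from its median; the margin tells how well the one level can stand in for the other in this class, not how accurate either is. For this step the rule yields -55.0 kcal/mol less 4.4 kcal/mol, that is -59.4 kcal/mol; the value computed at B3LYP-D3(BJ)/def2-SVP is -59.8 kcal/mol, 0.4 kcal/mol away, inside the margin.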